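In `O=[C:7]1C[C:9](O)=[N:1][O:5]1>>O=[C:7]1C[C:9]2(O)[N:1]1[O:5]2` the bonds that have to be made are C7-N1 and C9-O5, and the bond that has to be broken is C7-O5. The bonds that change in this step: a carbon-nitrogen bond forms, a carbon-oxygen bond forms, a carbon-oxygen bond breaks and a carbon-nitrogen double bond becomes a single bond; the members of its class, steps that start from one molecule, drawn from a public data set and recomputed here, share this pattern. In the steps of one class the same bonds change and the same ones share an atom; the members have at most 9 non-hydrogen atoms. The reactant is one uncharged molecule built on a five-membered ring. C7 and C9 are linked by way of a methylene carbon on one side of that ring and by way of O5 and N1 on the other. C7 carries a carbonyl oxygen beside its ring bond to O5. C9 carries a hydroxyl group and is double-bonded to N1. Neither N1 nor O5 bears hydrogen. In the step C9-N1 drops to a single bond. The product is bicyclic: a three-membered ring of C9, N1 and O5 shares the edge between C9 and N1 with a four-membered ring of C7, the methylene carbon, C9 and N1. C9 now bears four single bonds, to the hydroxyl oxygen, the methylene carbon, N1 and O5. N1 is bonded to the three ring atoms C7, C9 and O5. C7 now bears nitrogen beside its carbonyl oxygen, and O5 bridges C9 and N1. B3LYP-D3(BJ)/def2-SVP, gas phase, for energies, geometries and harmonic frequencies alike; in this class one molecule passes through the saddle point, and both barriers count from the minimum at the reactant end of the path. The zero-point energy is the vibrational energy left at absolute zero; the saddle point's share less the starting point's is added to the electronic barrier. The electronic barrier of this step, 84.7 kcal/mol, becomes 82.5 kcal/mol with zero-point energy: the correction amounts to -2.2 kcal/mol. Counted over 64 of the class's steps, the correction has a median of -2.2 kcal/mol; the middle four fifths reach from -3.2 kcal/mol to -1.3 kcal/mol; the step told here lies inside that range. On a further step of the class take 2.2 kcal/mol off the electronic barrier and keep a margin of 1.0 kcal/mol: that held in at least four of five counted steps. On this step the rule predicts 82.5 kcal/mol, the calculation finds 82.5 kcal/mol, 0.0 kcal/mol away, inside the margin.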